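Problem as set: `C[C:5](=O)[O:2][CH2:3][CH:8](N)O>>C[C:5](=O)[CH:8](N)O.[O:2]=[CH2:3]`. The ester `CC(=O)OCC(N)O` is to give the ketone `CC(=O)C(N)O` and `C=O` in a single step. How high is the barrier, and what is the reaction energy? Convention for the answer: energies are given in electronic energy at B3LYP-D3(BJ)/def2-SVP in the gas phase, unless something else is named, and a barrier is counted from the minimum at the reactant end of the path.

Solution. Start with the drawn structures. C8 carries the amino and the hydroxyl group and is bonded to the methylene carbon C3. C3 hangs on the ester oxygen O2, and O2 on the acyl carbon C5. For the products, C8-C5 forms, C8-C3 breaks and C5-O2 breaks. O2 and C3 stay joined and leave as the small carbonyl fragment. The reacting atoms C8, C3, O2 and C5 close a ring of four atoms at the transition state.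

What would one guess from that alone? The forecaster reasoned that a saturated carbon has to migrate, with no lone pair or pi system to support it in the bridging position. It reasoned that the old bond to C3 would have to stretch a good way before the new bond to C5 could pay anything back. The two heteroatom groups on C8 were expected to ease the cost somewhat. The barrier should therefore sit in the range that the forecaster thought usual for four-centre alkyl shifts. For the geometry, the forecaster pictured the acyl carbon accepting the group late, so the forming bond should be slightly longer than the breaking one.

Now the calculation. For the climb it finds a barrier in electronic energy above the minimum at the reactant end of the path at B3LYP-D3(BJ)/def2-SVP in the gas phase that comes to 97.0 kcal/mol. The blind forecast of 60.0 kcal/mol for the barrier in electronic energy above the minimum at the reactant end of the path at B3LYP-D3(BJ)/def2-SVP in the gas phase was 37.0 kcal/mol too low. The saddle point has a single imaginary frequency of 628i cm-1.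

Geometry next: the optimised saddle point shows C8-C5 at 2.19 Å and C8-C3 at 2.29 Å and C5-O2 at 1.82 Å at the transition state. On the new bond, the forecast of 2.20 Å for C8-C5 was 0.01 Å too long, which counts as a hit. The forecast of 2.15 Å for C8-C3 was 0.14 Å too short, which counts as a hit. Side by side, C8-C5 at the transition state, 2.19 Å, is shorter than C8-C3, 2.29 Å. The guess that the forming bond would be slightly longer than the breaking one did not hold.

How far has each bond got? A note on terms: by bond order is meant the Wiberg bond order in the IAO basis, by charge the IAO charge. In those terms, C8-C3 stands at 70% of its change in bond order at the transition state, and C5-O2 stands at 67% of its change in bond order. For the new bond, C8-C5 stands at 33% of its change in bond order. As for the sequence, along the path C8-C5 lags behind C8-C3.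

In short: a barrier of 97.0 kcal/mol in electronic energy above the minimum at the reactant end of the path at B3LYP-D3(BJ)/def2-SVP in the gas phase; a reaction energy of 30.0 kcal/mol in electronic energy between the minima at the two ends of the path at B3LYP-D3(BJ)/def2-SVP in the gas phase.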